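`C/[N:9]=[N+:6](\C)[N-:7]C(=O)C(F)(F)F.COC(=O)O[CH:1]=[CH2:5]>>COC(=O)O[C@@H:1]1[N:7](C(=O)C(F)(F)F)[N:6](C)[N:9](C)[CH2:5]1`

`CC(=O)[N-:7]/[N+:6](C)=[N:9]/C.COC(=O)O[CH:1]=[CH2:5]>>COC(=O)O[C@@H:1]1[N:7](C(C)=O)[N:6](C)[N:9](C)[CH2:5]1`

Taken from left to right as drawn, the one reaction is a 1,3-dipolar cycloaddition of an azimine to an alkene and so is the other.

The trifluoroacetyl member and the acetyl member differ at one position: the group on N7 is trifluoroacetyl in the first and acetyl in the second, with three fluorine atoms in the one standing where three hydrogen atoms stand in the other. On the left-hand side of each reaction stand two molecules. One is an azimine, a chain of the three nitrogen atoms N9, N6 and N7, with a double bond between N9 and N6, methyl groups on N9 and N6, a formal positive charge on N6 and a formal negative charge on N7. The other is an alkene with its double bond between C1 and C5, the methoxycarbonyloxy group on C1, and C5 as a methylene end. On the right-hand side of each reaction stands one molecule, built on a ring of five atoms: C1, N7, N6, N9 and C5. The right-hand side has two bonds that the left-hand side has not: N9-C5 forms and N7-C1 forms. C1-C5 drops to a single bond, N9-N6 drops to a single bond, and the two formal charges are gone. The changed group sits on N7 on both sides, its carbonyl carbon bonded directly to this atom of the new bond N7-C1. The fluorine or hydrogen atoms that tell the members apart stand further off, on the carbon beyond that carbonyl carbon.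

Two reaction energies within 1.0 kcal/mol of each other are too close to call; otherwise the more negative one is named as the lower; the level B3LYP-D3(BJ)/def2-SVP and electronic energy are common to the four reaction energies; one definition serves both members: right-hand side less left-hand side, taken between the separate, relaxed molecules of the two sides; the structures of reactants and products were optimised once, in the gas phase, and both media use them.

The trifluoroacetyl member has a reaction energy of -46.9 kcal/mol in the gas phase, the acetyl member one of -51.7 kcal/mol, so that the acetyl member lies 4.8 kcal/mol lower.

In a conductor-like polarizable continuum model of toluene the reaction energy of the trifluoroacetyl member is -43.1 kcal/mol and that of the acetyl member -48.8 kcal/mol; the difference comes to 5.7 kcal/mol, and the lower value belongs to the acetyl member.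

The difference, the acetyl member's reaction energy less the trifluoroacetyl member's, is what a formal exchange would cost or give: the acetyl member's reaction forwards together with the trifluoroacetyl member's backwards.

On going from the gas phase to the conductor-like model of toluene the reaction energy of the trifluoroacetyl member shifts by +3.8 kcal/mol, the one of the acetyl member by +2.9 kcal/mol; the difference reads -4.8 kcal/mol in the gas phase and -5.7 kcal/mol in the conductor-like model of toluene and so changes by 0.9 kcal/mol.

Within the class (289 counted pairs from 214 reactions), signs aside, the median is 3.3 kcal/mol for a reaction energy's shift and 0.5 kcal/mol for a difference's change, and 0.9 kcal/mol bounds the change in eight pairs out of ten; for the 224 pairs that can be ranked in the gas phase, the ranking in the conductor-like model of toluene is the same in 207, reversed in none and too close to call in 17; this pair is part of that count.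

For a pair of the class that was not counted, the difference in the conductor-like model of toluene can be put equal to the one in the gas phase, a rule that is off by 0.9 kcal/mol or less eight times out of ten; the lower member stays the lower in 207 of 224 pairs that can be ranked; single reaction energies are shifted at least twice as much, 3.3 kcal/mol against 0.5 kcal/mol in the median; agreement between the two settings is counted; the accuracy of the continuum model is a separate matter.

This pair: a change of 0.9 kcal/mol in the difference, within the 0.9 kcal/mol that covers eight pairs in ten; in the gas phase as in the conductor-like model of toluene, the lower reaction energy belongs to the acetyl member.

How often such an estimate holds was counted on some computed cases of the class; for further cases it may hold less often.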